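`O=c1o[cH:3][cH:9][cH:1][cH:6]1.Cc1ccc([CH:7]=[CH2:5])cc1>>Cc1ccc([C@H:7]2[C@@H:6]3C(=O)O[C@@H:3]([CH:9]=[CH:1]3)[CH2:5]2)cc1`

`O=c1o[cH:3][cH:9][cH:1][cH:6]1.c1cc([CH:7]=[CH2:5])cs1>>O=C1O[C@@H:3]2[CH:9]=[CH:1][C@H:6]1[C@@H:7](c1ccsc1)[CH2:5]2`

Each of the two reactions drawn here, read from left to right, is a Diels-Alder reaction of a 2-pyrone with an alkene.

What stays the same in the 4-methylphenyl member and the 3-thienyl member is the pyrone: a six-membered ring of five carbons and one oxygen, with that oxygen bonded to a carbonyl carbon, which makes the ring a cyclic ester. Walking round from the ring oxygen, you pass C3, C9, C1 and C6 and come back to the carbonyl carbon, with double bonds drawn at C9-C3 and C6-C1. These four carbons are the diene. The partner in each member is a vinyl compound: C5 is a bare methylene end, C7 carries one hydrogen and an aromatic ring, and C7-C5 is the double bond.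

In both members, C6-C7 forms and C3-C5 forms, so two new bonds close a new ring. In the same step, C9-C3 drops to a single bond, C6-C1 drops to a single bond, C7-C5 drops to a single bond, and C1-C9 rises to a double bond. No bond is drawn as broken outright.

The one group that changes sits on C7, an atom that gains a bond. In the 4-methylphenyl member it is a benzene ring joined to C7, with a methyl group para to that join. In the 3-thienyl member it is a five-membered thiophene ring joined to C7, with one ring carbon between the join and the sulfur.

Each product is a bridged bicycle with C3 and C6 as bridgeheads, linked by three two-atom bridges. One bridge is the carbonyl carbon and the ester oxygen, one is C9 and C1, and one is C5 and C7, with the varied group on C7.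

Electronic energy and the gas phase hold for every barrier here; both levels are asked on one set of geometries, optimised at B3LYP-D3(BJ)/def2-SVP; a barrier means, for both members, the height above the separated molecules; a gap is called only where it is larger than 1.0 kcal/mol.

At B3LYP/def2-SVP, the 4-methylphenyl member has a barrier of 24.3 kcal/mol and the 3-thienyl member one of 25.4 kcal/mol; the 4-methylphenyl member's is the lower by 1.1 kcal/mol.

The barriers at B3LYP-D3(BJ)/def2-SVP are 13.3 kcal/mol for the 4-methylphenyl member and 14.7 kcal/mol for the 3-thienyl member; the gap is 1.4 kcal/mol, and the lower barrier is the 4-methylphenyl member's.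

Going from B3LYP/def2-SVP to B3LYP-D3(BJ)/def2-SVP, the barrier of the 4-methylphenyl member moves by -11.0 kcal/mol, that of the 3-thienyl member by -10.7 kcal/mol: the gap (the 3-thienyl member's barrier less the 4-methylphenyl member's) goes from +1.1 kcal/mol to +1.4 kcal/mol and so moves by 0.3 kcal/mol.

With 178 pairs of 125 reactions of this class counted, by size, the median move is 11.0 kcal/mol for a barrier and 0.8 kcal/mol for a gap, and eight gaps of ten move by 1.4 kcal/mol or less; 122 of the pairs have a gap that is called at B3LYP/def2-SVP: at B3LYP-D3(BJ)/def2-SVP the order is kept in 107 of these, turned round in 1 and too close to call in 14; this pair is among those counted.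

Where a further pair of the class comes in, the gap at B3LYP/def2-SVP stands for the gap at B3LYP-D3(BJ)/def2-SVP, give or take 1.4 kcal/mol in eight cases of ten; a single barrier is another matter: its median move, 11.0 kcal/mol, is at least twice the gap's, 0.8 kcal/mol; none of these numbers says how accurate either level is.

With 0.3 kcal/mol, the move of this pair's gap lies within the 1.4 kcal/mol that eight of ten keep; the order of the two holds, with the 4-methylphenyl member the lower at B3LYP/def2-SVP as at B3LYP-D3(BJ)/def2-SVP.

How often such an estimate holds was counted on some computed cases of the class; for further cases it may hold less often.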